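Notes to self on the fluoro lactone pair, starting from the drawing of the hydrogen member, `O=[C:2]1[O:3][C@@H:8]2[CH:4]=[CH:7][C@@:9]1(F)[CH:10]=[CH:6]2`. C9 carries the fluorine and is bonded to the carbonyl carbon C2. C8 carries a hydrogen and is bonded to the ring oxygen O3. These two bridgehead carbons are linked by three bridges: C2 and O3, C7 and C4, C10 and C6. The step as drawn is `O=[C:2]1[O:3][C@@H:8]2[CH:4]=[CH:7][C@@:9]1(F)[CH:10]=[CH:6]2>>O=[C:2]=[O:3].F[c:9]1[cH:7][cH:4][cH:8][cH:6][cH:10]1`. C9-C2 breaks, C8-O3 breaks, and O3-C2 rises to a double bond. Carbon dioxide leaves, and the six carbons stay behind as fluorobenzene.

The other member is `O=[C:2]1[O:3][C@H:8]2[CH:4]=[CH:7][C@:9]1(F)[CH:10]=[C:6]2c1cccs1`, with a 2-thienyl group on C6 in place of the hydrogen. C6 is bonded to C8, and C8 is the carbon that loses O3. So the change sits next to a reacting atom, on the double bond to C10.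

The forecaster pictured a partly delocalized six-carbon ring at the transition state. It reasoned that the 2-thienyl group would overlap with that growing ring and stabilize the transition state more than the reactant. Loosening C8-O3 should put partial positive or radical character on C8, and the forecaster mistakenly reasoned that this would spread through the C6-C10 double bond into the thienyl ring; it can reach C10, but not a group on C6, the middle carbon of that allyl unit. On that mistaken premise, both effects should point the same way, so the forecaster expected the lower barrier for the 2-thienyl member. The forecaster expected the effect to be limited, since the substituent should sit remote from the carboxyl fragment.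

What follows is electronic energy at ωB97M-V/def2-TZVP on geometries from B3LYP-D3(BJ)/def2-SVP in the gas phase wherever nothing else is named, with each barrier counted from the reactant at its lowest located minimum. The blind forecast that the 2-thienyl member would have the lower barrier does not hold: the barrier in electronic energy above the reactant at its lowest located minimum at ωB97M-V/def2-TZVP//B3LYP-D3(BJ)/def2-SVP in the gas phase for the hydrogen member, 18.0 kcal/mol, is lower than that for the 2-thienyl member, 19.6 kcal/mol. As for the size of the separation, the blind forecast of 1.5 kcal/mol for the gap by which the 2-thienyl member would lie below the other, both barriers taken in electronic energy above the reactant at its lowest located minimum at ωB97M-V/def2-TZVP//B3LYP-D3(BJ)/def2-SVP in the gas phase, came out 3.1 kcal/mol too large. The barrier in electronic energy above the reactant at its lowest located minimum at ωB97M-V/def2-TZVP//B3LYP-D3(BJ)/def2-SVP in the gas phase of the 2-thienyl member lies 1.6 kcal/mol above that of the hydrogen member.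

Now the two transition states. The bond orders are of Wiberg's kind, in the IAO basis, at B3LYP-D3(BJ)/def2-SVP. The group stands on C6, beside C8. The bonds to ask about are C8-O3, then C9-C2. At the transition state of the hydrogen member, C8-O3 is further along than C9-C2, and at the transition state of the 2-thienyl member, C8-O3 is further along than C9-C2. Setting the members side by side, the two members are about the same in the C9-C2 distance, the C8-O3 distance, the mean share of their change in bond order that the two breaking bonds have made and the synchronicity, all at the transition state. On position along the path, the transition state is early in both members.

Where does the step end? In the calculation, the reaction energy in electronic energy between the separate, relaxed molecules of the two sides at ωB97M-V/def2-TZVP//B3LYP-D3(BJ)/def2-SVP in the gas phase for the hydrogen member, -48.9 kcal/mol, is lower than that for the 2-thienyl member, -46.8 kcal/mol. One last entry, on the barrier pair from the geometry's own functional: the barrier in electronic energy above the reactant at its lowest located minimum at B3LYP-D3(BJ)/def2-SVP in the gas phase for the hydrogen member, 13.1 kcal/mol, is lower than that for the 2-thienyl member, 14.9 kcal/mol.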